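For the reaction `C[O:3][C:7][CH2:6]c1ncco1>>C[O:3]/[CH:7]=[CH:6]\c1ncco1`, state which bonds are made and broken and what each reacting atom bears on either side of the arrow. As drawn, from left to right, this step is a 1,2-shift of hydrogen in a singlet carbene.

The bond to be made is H6-C7 and the bond to be broken is H6-C6: H6-C7 forms and H6-C6 breaks. Between the same two carbons, C6-C7 rises to a double bond. C6 and C7 are directly bonded in the reactant, and H6 ends on the neighbour of the carbon that it left.

The reactant holds its carbene centre at C7, which as drawn carries two bonds and no hydrogen: one to O3 and one to C6. O3 is the oxygen of a methoxy group, and the methyl carbon of that group bears no label. C6 is a methylene carbon: it bears H6, a second hydrogen, C7 and the ring. The ring is a five-membered oxazole with one oxygen and one nitrogen, joined to C6 through the ring carbon that lies between those two ring atoms. The other two ring carbons each carry one hydrogen. The second hydrogen and the ring remain on C6 in the product.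

What is new in the product is the double bond between C6 and C7 and the hydrogen on C7. C7 now bears the former H6, O3 and C6; C6 bears one hydrogen and the ring; and the drawing places the methoxy group and the ring on the same side of the double bond.

Counted from the reactant at its lowest located minimum; in this class one molecule passes through the saddle point; all at B3LYP-D3(BJ)/def2-SVP in the gas phase, the geometries and harmonic frequencies too. Added here is the change in zero-point energy, the energy that a molecule's vibrations keep even at absolute zero. 21.8 kcal/mol in electronic energy, 19.6 kcal/mol with zero-point energy: a correction of -2.2 kcal/mol. Four in five of 117 counted reactions of the class show a correction from -2.6 kcal/mol to -1.6 kcal/mol, median -2.0 kcal/mol. A margin of 0.6 kcal/mol around the electronic barrier less 2.0 kcal/mol took in at least four in five of these reactions: keep it for a further reaction. Here: 21.8 kcal/mol less 2.0 kcal/mol leaves 19.8 kcal/mol, against 19.6 kcal/mol computed: 0.2 kcal/mol apart, inside the margin.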